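Bonds to make in `COC[N:1]=[N+:5]=[N-:6].CCOC[C:2]#[CH:9]>>CCOC[c:2]1[n:1](COC)[n:5][n:6][cH:9]1`: N1-C2 and N6-C9. Bonds to break outright: none; N1-N5, N5-N6 and C2-C9 stay on as bonds of the drawn ring, whose five atoms are C2, N1, N5, N6 and C9.

Read the left side atom by atom. In the azide, N1 carries the methoxymethyl group and is joined to N5, and N5 is joined to N6, so the chain N1, N5, N6 has N1 and N6 as its two ends. As drawn, N5 has the positive formal charge and N6 the negative one. In the alkyne, C2 carries the ethoxymethyl group through its methylene carbon, and C9 is the terminal carbon with its hydrogen. C2 and C9 are joined by the triple bond.

Now the right side. N1 is bonded to C2, and N6 to C9, so the two ends of the azide chain close onto the two alkyne carbons. The methoxymethyl group stays on N1, the ethoxymethyl group stays on C2, and these two ring atoms are neighbours. C9 keeps its hydrogen. N5 and N6 carry no substituent in the drawn ring.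

The step drawn here, read from left to right, is a 1,3-dipolar cycloaddition of an azide to an alkyne.

Conventions for what comes next: the level is B3LYP-D3(BJ)/def2-SVP in the gas phase, the energies are given in electronic energy and a barrier is counted from the complex of the two partners, unless something else is named. Bond orders are Wiberg bond orders in the IAO basis and charges are IAO charges.

Follow the path from the reactant end. Two atom pairs to watch, N1 with C2 and N6 with C9: once 2% of the stretch of the path in which the bonds change lies behind, the electronic energy at B3LYP-D3(BJ)/def2-SVP in the gas phase has come to 10.4 kcal/mol above the complex of the two partners; N1-C2 measures 2.47 Å (bond order 0.07), N6-C9 measures 2.53 Å (0.07).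

Where does the transition state lie? 31% of the stretch of the path in which the bonds change lies before the transition state. How far have the two forming bonds come there? The two forming bonds have made 22% of their change in bond order at the transition state, on average: by that measure (under 40% early, over 60% late) it is early; where it lies on the way, in per cent of the stretch, is another measure. The path runs in one stage.

How high is the transition state? The calculation gives a barrier of 17.0 kcal/mol at B3LYP-D3(BJ)/def2-SVP in the gas phase, in electronic energy, above the complex of the two partners. Beside it stands a barrier of 21.4 kcal/mol at ωB97M-V/def2-TZVP//B3LYP-D3(BJ)/def2-SVP in the gas phase, in electronic energy, above the complex of the two partners.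

Now back to N1-C2 and N6-C9: once 96% of the stretch of the path in which the bonds change lies behind, the electronic energy at B3LYP-D3(BJ)/def2-SVP in the gas phase has come to 54.3 kcal/mol below the complex of the two partners; N1-C2 measures 1.50 Å (bond order 1.12), N6-C9 measures 1.42 Å (1.25). From the point at 96% of that stretch the energy has 13.9 kcal/mol yet to fall to the minimum at the product end of the path. The step as a whole has a reaction energy of -68.2 kcal/mol at B3LYP-D3(BJ)/def2-SVP in the gas phase, in electronic energy, between the minima at the two ends of the path.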